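`C=[C:9]([O:5][CH:3]=O)[C:2](=C)C`

At the reacting atoms the drawing shows an oxygen, O5, on the diene carbon C9, and a formyl carbon, C3, on that oxygen: `C=[C:9]([O:5][CH:3]=O)[C:2](=C)C>>C=[C:2](C)[CH:3]=O.C=[C:9]=[O:5]`. A class here gathers steps in which the same bonds change; in this step a carbon-carbon bond forms, a carbon-carbon bond breaks, a carbon-oxygen bond breaks and a carbon-oxygen single bond becomes a double bond; its fellow members are steps that start from one molecule, from two public data sets, recomputed here. Of a structure only the changing bonds, and which of them have an atom in common, decide on membership; 10 non-hydrogen atoms is the largest member's size. The reactant is the formate ester of a dienol, an open chain of carbons with two double bonds. C9 bears a methylene end besides O5. Its neighbour C2 bears a second methylene end and a methyl group. C3 bears one hydrogen and a carbonyl oxygen, and its single bond to O5 is the ester link. This one molecule comes apart into two. C9-C2 breaks, C3-O5 breaks and C2-C3 forms in the same step, while C9-O5 rises to a double bond. At the saddle point the reacting atoms C2, C3, O5 and C9 form a ring of four atoms. One product, `C=[C:2](C)[CH:3]=O`, is methacrolein, an unsaturated aldehyde in which C2 now bears the formyl group. The other, `C=[C:9]=[O:5]`, is ketene, in which C9 now bears two double bonds, one to its methylene carbon and one to O5. Counted from the minimum at the reactant end of the path: electronic energies, gas phase, geometries from B3LYP-D3(BJ)/def2-SVP throughout. -2.7 kcal/mol: by so much this step's barrier moves from M06-2X/def2-TZVP, 83.2 kcal/mol, to ωB97M-V/def2-TZVP, 80.5 kcal/mol. That move has a median of -1.2 kcal/mol in its class (107 steps computed alike) and runs from -2.2 kcal/mol to 0.0 kcal/mol in eight of ten: this step lies under the lower end of that span. Take the barrier at M06-2X/def2-TZVP of a next step computed alike and add the median of its class; the barrier at ωB97M-V/def2-TZVP should lie within 1.2 kcal/mol of that: eight of ten or more of the counted steps lay inside. This step itself: 83.2 kcal/mol at M06-2X/def2-TZVP against 80.5 kcal/mol at ωB97M-V/def2-TZVP, 2.7 kcal/mol apart; with the median added 82.0 kcal/mol, 1.5 kcal/mol apart: outside the allowance. This step belongs to the 107 steps counted.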